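The forecaster could see the two drawn structures, the list of bonds that change, and the name of the method. It could see no energy, no distance and no bond order. The step is `O1[CH-:9][NH+:3]=[N:2][CH2:1]1>>O1[CH2:9][NH:3][N:2]=[CH:1]1`. The reactant `[CH-:9]1[NH+:3]=[N:2][CH2:1]O1` is a five-membered ring in which C9 bears a formal negative charge and N3 a formal positive one. The product `C1=NNCO1` carries no formal charges.

Which bonds must change? H1 sits on C1 in the reactant and on C9 in the product. C1-H1 breaks and C9-H1 forms. C1 and C9 are both joined to the ring oxygen, and the reacting atoms close a ring of four at the transition state.

What did the forecaster make of the transition state? The forecaster reasoned that losing the charge separation should release much energy. It reasoned that such a release would pull the saddle point toward the reactant side. An early transition state was therefore expected.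

What followed for the two distances to H1? The forecaster reasoned that the breaking bond should be stretched only a little. The forming bond was expected to be the longer of the two, though by a narrow margin.

What followed for the barrier? The forecaster thought that a hydrogen shift through so small a ring would normally be costly. It argued that the two heteroatom neighbours of the donor carbon should make its hydrogen easier to give up, and that the carbanion should take it up readily. With the energy release added, the forecaster expected a moderate climb.

Now the geometry of the saddle point. The calculation starts with C1-H1 measuring 1.12 Å at the reactant end of the path and ends with C9-H1 measuring 1.11 Å at the product end of the path. At the saddle point between them, C1-H1 at the transition state, 1.48 Å, is shorter than C9-H1, 1.61 Å.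

How far have the bonds changed there? A word on the measures comes in here: the charges are IAO charges and the bond orders are of Wiberg's kind, in the IAO basis, at B3LYP-D3(BJ)/def2-SVP. By these measures C1-H1 stands at 48% of its change in bond order at the transition state, and C9-H1 stands at 42% of its change in bond order. The calculation also gives a synchronicity of 0.93 at the transition state, and the path has a single stage.

Does H1 travel with a charge? The calculation gives H1 with a charge of 0.09 e at the reactant end of the path and then H1 with a charge of 0.00 e at the transition state.

How high is the climb? The convention comes once: unless something else is named, an energy here is an electronic energy at ωB97M-V/def2-TZVP on geometries from B3LYP-D3(BJ)/def2-SVP in the gas phase, and a barrier is counted from the minimum at the reactant end of the path. Across the three methods, the same saddle point gives a barrier in electronic energy above the minimum at the reactant end of the path in the gas phase of 33.4 kcal/mol at B3LYP-D3(BJ)/def2-SVP, 33.3 kcal/mol at M06-2X/def2-TZVP and 31.7 kcal/mol at ωB97M-V/def2-TZVP. The calculation gives for the whole step a reaction energy of -32.0 kcal/mol in electronic energy between the minima at the two ends of the path at ωB97M-V/def2-TZVP//B3LYP-D3(BJ)/def2-SVP in the gas phase.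

The verdicts follow, item by item. On the place of the saddle point along the path: the blind forecast that the transition state would be early does not hold: the saddle point is central. On the forming bond: the blind forecast of 1.42 Å for C9-H1 at the transition state came out 0.19 Å too short. On the breaking bond: the forecast of 1.38 Å for C1-H1 came out 0.10 Å too short, which counts as a hit. On the energy: the blind forecast of 22.0 kcal/mol for the barrier in electronic energy above the minimum at the reactant end of the path at ωB97M-V/def2-TZVP//B3LYP-D3(BJ)/def2-SVP in the gas phase came out 9.7 kcal/mol too low.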